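The bonds to be made and broken in `O=[C:4]1[CH2:7][C:9](C(F)(F)F)=[C:2](c2ccccc2)[CH2:1][O:3]1>>O=[C:4]=[O:3].FC(F)(F)[C:9](=[CH2:7])[C:2](c1ccccc1)=[CH2:1]` all lie in one ring: C7-C4 and C1-O3 break, and no bond forms between atoms that stood apart. The reactant is a six-membered ring of five carbon atoms and one oxygen atom, O3. C4 bears a second oxygen outside the ring by a double bond and is joined to O3 in the ring, and these atoms belong to an ester group. C7 and C1 are methylene groups, with C7 lying between C4 and C9 and C1 lying between C2 and O3. C9 and C2 carry the ring's carbon-carbon double bond. The trifluoromethyl group sits on C9, next to C7, and the phenyl group sits on C2, next to C1. Breaking the two ring bonds gives two fragments. One fragment is C4 with its two oxygen atoms: O3-C4 rises to a double bond, and C4 leaves as carbon dioxide. The other fragment is the chain of four carbon atoms: C9-C2 drops to a single bond, while C7-C9 and C2-C1 each rise to a double bond. C7 and C1 are now the two methylene ends of a diene.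

A card (a summary in numbers, counted over reactions of one class) of this reaction's class rests on 36 reactions that we have computed ourselves; each is, as drawn, a retro-hetero-Diels-Alder loss of carbon dioxide from a 3,6-dihydro-2-pyranone to a diene; all of them start from a 3,6-dihydro-2-pyranone with groups at positions 4 and 5. Energies are electronic energies at ωB97M-V/def2-TZVP//B3LYP-D3(BJ)/def2-SVP in the gas phase; a barrier counts from the minimum at the reactant end of the path. From 35.6 kcal/mol to 48.6 kcal/mol run the middle eight tenths of the card's barriers; the median of all is 44.0 kcal/mol. As an estimate for a member left out, the median of the others has a mean absolute error of 3.0 kcal/mol; for 58% of the members it lies within two kcal/mol. Estimated from the other members alone, this reaction's barrier is 44.0 kcal/mol. Computed, this reaction's barrier comes to 49.7 kcal/mol. Of the card's barriers eight in ten fill a range, and this one lies over its upper end. The estimate missed by 5.7 kcal/mol, too low; that is larger than the card's mean error of 3.0 kcal/mol. At the saddle point, eight of ten of the card's reactions show C7-C4 at 1.69 Å to 1.80 Å; estimate 1.72 Å, calculation 1.81 Å; eight of ten of the card's reactions show C1-O3 at 2.17 Å to 2.26 Å; estimate 2.21 Å, calculation 2.14 Å.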